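`C/[C:3](=[N:8]\c1ccccc1F)[O:9][c:2]1ccccc1`

A methyl group, a doubly bonded nitrogen N8 and a singly bonded oxygen O9 sit on C3 in the reactant `C/[C:3](=[N:8]\c1ccccc1F)[O:9][c:2]1ccccc1`. N8 carries a benzene ring with a fluorine on the ring carbon next to the one attached to nitrogen. O9 carries an unsubstituted phenyl group through its ring carbon C2, and the neighbours of C2 are O9 and two ring carbons. The reactant is an imidate with an aryl group at each of its two heteroatoms, and the two rings differ by the one fluorine. The product is `C[C:3]([N:8](c1ccccc1F)[c:2]1ccccc1)=[O:9]`, an amide whose nitrogen bears both rings. The step drawn here, read from left to right, is a Chapman rearrangement. Following the labels across the arrow, C2 is the atom that changes partners: in the reactant it is bonded to O9, and in the product to N8. C2-O9 breaks and C2-N8 forms, and these are the two bonds that are lost or made outright. The phenyl ring travels whole with C2, and its five other carbons keep their connections. The remaining changes lie in the link between C3, N8 and O9. C3-N8 drops to a single bond, and O9-C3 rises to a double bond. O9 holds two neighbours in the reactant, C3 and C2, and ends as a carbonyl oxygen with C3 as its sole neighbour. N8 starts with two neighbours, C3 and a carbon of the fluorinated ring, and ends with three, as C2 joins them. The fluorinated ring stays on N8 throughout, and the methyl group stays on C3 throughout. The ring that moves therefore carries no substituent, while the fluorine sits on the ring attached to the nitrogen that receives it. One molecule goes in and one comes out, the two are isomers, and every atom is formally neutral on both sides of the arrow. How far a bond has come means the share that it has made of its change in Wiberg bond order between the path's two ends; energies are electronic, at B3LYP-D3(BJ)/def2-SVP, in the gas phase, counted from the minimum at the reactant end of the path. This step's barrier is 42.1 kcal/mol and its reaction energy -15.1 kcal/mol. At the saddle point C2-N8 measures 1.86 Å (bond order 0.48) and C2-O9 measures 1.77 Å (bond order 0.52). 47%: so far, on the mean, the two forming and breaking bonds have come at the saddle point; over 111 steps of the class, computed alike, the median is 46%, and the middle eight tenths run from 45% to 47%: this step lies at the upper edge of that span, within a point of its end. Up to a reaction energy of -18.7 kcal/mol, their median, these steps make up the more downhill half, with saddle points at a median of 46%; the other half at 46%: within a point of each other: in this class the two halves do not part; this step is of the less downhill half. Its class beside two others computed alike, in the order of their median reaction energies; each gives that median and the median of how far the bonds have come at the saddle points: an oxidation of a sulfide or thiophene at sulfur by a peracid, 74 steps: -41.7 kcal/mol, 26%; this step's class, 111 steps: -18.7 kcal/mol, 46%; a loss of carbon dioxide from a 1,3,4-oxadiazol-2(3H)-one to a nitrile imine, 44 steps: +37.1 kcal/mol, 70%. In this step's class the bonds have come within one point of the class's median in eight of ten or more of the steps: so much to allow for on a next step of the class. At the more reliable ωB97M-V/def2-TZVP the median reaction energy for the oxidation of a sulfide or thiophene at sulfur by a peracid would be about -52 kcal/mol in place of -41.7 kcal/mol.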